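The groups on and next to the reacting atoms can be read directly from the reaction as drawn, `O=c1o[cH:4][cH:5][cH:9][cH:3]1.C[C:7](Br)=[CH2:8]>>C[C@@:7]1(Br)[C@H:3]2C(=O)O[C@H:4]([CH:5]=[CH:9]2)[CH2:8]1`. As drawn, from left to right, this step is a Diels-Alder reaction of a 2-pyrone with an alkene. The pyrone is a six-membered ring of five carbons and one oxygen: the carbonyl carbon is bonded to the ring oxygen and to C3, the ring oxygen is bonded to C4, and C5 and C9 complete the ring between C4 and C3. C3 and C4 each bear one hydrogen. In the alkene, C7 carries a bromine atom and a methyl group, and C8 is a methylene end. On the product side two bonds are new: C3-C7, which reaches the carbon bearing bromine and methyl, and C4-C8, which reaches the methylene end. No bond between two atoms is gone as drawn. C7-C8 drops to a single bond, and C3-C9 and C5-C4 each drop to a single bond. C5-C9 rises to a double bond. In the product, C7 bears bromine, the methyl group, C3 and C8, and no hydrogen. The product is a bicyclic lactone with C3 and C4 as bridgeheads, linked by three bridges of two atoms each, one of which is the carbonyl carbon with the ring oxygen. The two levels differ in how the energy is computed, not in the structures: the geometries are those of B3LYP-D3(BJ)/def2-SVP; reaction energies are differences between the separate, relaxed molecules of the two sides; the energies are electronic, in the gas phase. This step's reaction energy reads -15.2 kcal/mol at B3LYP/def2-SVP and -25.6 kcal/mol at B3LYP-D3(BJ)/def2-SVP; that is a shift of -10.4 kcal/mol. Over 317 counted steps of this class, the shift has a median of -10.4 kcal/mol, eight of ten from -12.2 kcal/mol to -8.8 kcal/mol; this step is among those counted and lies inside that span. As to a further step of the class, the class's rule gives that step's reaction energy at B3LYP-D3(BJ)/def2-SVP as the one at B3LYP/def2-SVP less 10.4 kcal/mol, give or take 1.8 kcal/mol (how far that span reaches from its median); that margin is on the change of level alone. On this step -15.2 kcal/mol less 10.4 kcal/mol gives -25.6 kcal/mol, which is the value computed at B3LYP-D3(BJ)/def2-SVP to the tenth.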